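`COC(=O)O[C:8]1=[CH:5][CH:1]=[CH:9][S:4][C:3]1(C)C`

Two methyl groups sit on C3, and the methyl carbonate group sits on its neighbour C8, joined through oxygen: `COC(=O)O[C:8]1=[CH:5][CH:1]=[CH:9][S:4][C:3]1(C)C>>COC(=O)O[C:8](/[CH:5]=[CH:1]\[CH:9]=[S:4])=[C:3](C)C`. The step drawn here, read from left to right, is a six-electron ring opening of a 2H-thiopyran, in which the bond from sulfur to the saturated ring carbon breaks, to an open-chain thiocarbonyl compound with a cis middle double bond. On the left stands a six-membered ring made of one sulfur and five carbons. S4 carries two ring bonds and nothing else, one to C3 and one to C9. C3 and C8 bear no hydrogen, while C5, C1 and C9 bear one hydrogen each. The ring has its double bonds drawn at C8-C5 and C1-C9. On the right stands an open chain that runs from the two methyl groups through C3, C8, C5, C1 and C9 and ends at S4, which now has a single partner. S4-C3 breaks, and it is the one bond lost. No atom gains a new partner. The other changes lie in where the double bonds are drawn. C3-C8 rises to a double bond. C5-C1 rises to a double bond. S4-C9 rises to a double bond. C8-C5 drops to a single bond. C1-C9 drops to a single bond. One set of geometries, optimised at B3LYP-D3(BJ)/def2-SVP, serves both levels; the comparison is of electronic energies in the gas phase; each reaction energy is taken between the reactant and the product, each at its lowest located minimum. At M06-2X/def2-TZVP this step's reaction energy is 16.6 kcal/mol; at ωB97M-V/def2-TZVP it is 18.0 kcal/mol; the shift is +1.4 kcal/mol. Over 290 counted steps of this class, the shift has a median of +1.4 kcal/mol, eight of ten from +0.8 kcal/mol to +1.7 kcal/mol; this step is among those counted and lies inside that span. For a further step of this class, the estimate of the reaction energy at ωB97M-V/def2-TZVP is the value at M06-2X/def2-TZVP plus 1.4 kcal/mol, allowing 0.6 kcal/mol (how far the span above reaches from its median); such a margin covers the move from one level to the other and says nothing of the error left at the second. On this step 16.6 kcal/mol plus 1.4 kcal/mol gives 18.0 kcal/mol, which is the value computed at ωB97M-V/def2-TZVP to the tenth.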